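`C[Si](C)(C)Cc1ccc[n:7][c:9]1[N:2]=[N+:5]=[N-:3]>>C[Si](C)(C)Cc1ccc[n:7]2[c:9]1[n:2][n:5][n:3]2`

`Fc1ccc[n:7][c:9]1[N:2]=[N+:5]=[N-:3]>>Fc1ccc[n:7]2[n:3][n:5][n:2][c:9]12`

Each of the two reactions drawn here, read from left to right, is an azide-tetrazole ring closure.

The single change between the two structures is one substituent on the pyridine ring: the (trimethylsilyl)methyl member carries a (trimethylsilyl)methyl group where the fluoro member carries a fluorine atom. Each reactant has the ring nitrogen N7 and, bonded to it, the ring carbon C9, which bears an azide group. The azide is a chain of three nitrogens: N2 bonded to C9, the central N5 with a formal positive charge, and the terminal N3 with a formal negative charge. In both reactions N3 closes onto N7; N7-N3 is the new bond, and no bond breaks as drawn. The new ring has five atoms, N7, C9, N2, N5 and N3, and holds C9-N2 and N5-N3. The changed group stands on the ring carbon next to C9. That carbon neither gains nor loses a bond, and C9 is bonded to N7. In the (trimethylsilyl)methyl member a methylene carbon links silicon to that ring carbon; in the fluoro member fluorine is bonded to it directly. Each product has a tetrazole ring fused to the six-membered ring, the two sharing N7 and C9.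

The barriers are given in electronic energy, in the gas phase; no lower barrier is named where the two lie within 1.0 kcal/mol; the two barriers have the same kind of zero: the reactant at its lowest located minimum; one set of geometries, from B3LYP-D3(BJ)/def2-SVP, serves both levels.

At B3LYP/def2-SVP the calculation gives 20.6 kcal/mol for the (trimethylsilyl)methyl member and 21.7 kcal/mol for the fluoro member; the gap is 1.1 kcal/mol, and the lower barrier is the (trimethylsilyl)methyl member's.

The barriers at B3LYP-D3(BJ)/def2-SVP are 20.0 kcal/mol for the (trimethylsilyl)methyl member and 21.1 kcal/mol for the fluoro member; the gap is 1.1 kcal/mol, and the lower barrier is the (trimethylsilyl)methyl member's.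

With the change of level the (trimethylsilyl)methyl member's barrier moves by -0.6 kcal/mol and the fluoro member's by -0.6 kcal/mol; the gap, the fluoro member's barrier less the (trimethylsilyl)methyl member's, stays at +1.1 kcal/mol: unchanged to the tenth.

For the 442 pairs counted in this class, which 386 reactions make up, the sizes of the moves have these medians: 0.6 kcal/mol for a barrier, 0.1 kcal/mol for a gap; for eight of ten gaps the move is 0.1 kcal/mol or less; where the gap is called at B3LYP/def2-SVP, in 89 pairs, the order holds at B3LYP-D3(BJ)/def2-SVP in 82, turns in none and is too close to call in 7; this pair is one of those counted.

As for a further pair of this class, the gap at B3LYP/def2-SVP stands for the gap at B3LYP-D3(BJ)/def2-SVP, give or take 0.1 kcal/mol in eight cases of ten; against a gap's 0.1 kcal/mol, a barrier's own median move is 0.6 kcal/mol: twice as much or more; these numbers leave aside how near either level comes to the truth.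

Here the gap moves by 0.0 kcal/mol, which is within the allowance of 0.1 kcal/mol; the order of the two holds, with the (trimethylsilyl)methyl member the lower at B3LYP/def2-SVP as at B3LYP-D3(BJ)/def2-SVP.

How often such an estimate holds was counted on some computed cases of the class; for further cases it may hold less often.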